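What is the barrier of this step, when one and the same saddle point can be quoted as several different numbers?

Start with the bonds, because every number belongs to one event. Two new bonds have to be made in `CC(=O)/[CH:5]=[N+:9](/C)[O-:3].C[C:1](C=O)=[CH2:7]>>CC(=O)[C@H:5]1[N:9](C)[O:3][C@@:1](C)(C=O)[CH2:7]1`: C5-C7 and O3-C1. Of the bonds already there, C5-N9 drops to a single bond and C7-C1 drops to a single bond. C5 bears the acetyl group and C7 is the methylene end of the alkene. O3 bears the negative formal charge, and its partner C1 carries the methyl and formyl groups. The new ring has five atoms: C5, N9, O3, C1 and C7. As drawn, from left to right, this step is a 1,3-dipolar cycloaddition of a nitrone to an alkene. The saddle point we are talking about is the exo one.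

So, three questions. How high is that saddle point above the two starting molecules? Does the height stay put when the kind of energy changes? What happens with other levels of theory, and with a solvent continuum?

We need a reference setting before any number means anything. The setting, unless another is named: electronic energy, ωB97M-V/def2-TZVP//B3LYP-D3(BJ)/def2-SVP, the gas phase, with a barrier measured from the separated molecules. In that setting the step has a 14.1 kcal/mol barrier in electronic energy above the separated molecules at ωB97M-V/def2-TZVP//B3LYP-D3(BJ)/def2-SVP in the gas phase.

Now walk through the kinds of energy, one at a time. Adding the zero-point energy, the step has a 15.0 kcal/mol barrier in electronic energy with zero-point energy above the separated molecules at ωB97M-V/def2-TZVP//B3LYP-D3(BJ)/def2-SVP in the gas phase. The enthalpy of activation is the difference in enthalpy between the saddle point and the separated molecules. For this step the calculation finds a 14.6 kcal/mol barrier in enthalpy above the separated molecules at ωB97M-V/def2-TZVP//B3LYP-D3(BJ)/def2-SVP in the gas phase. Free energy comes next, and the step has a 27.9 kcal/mol barrier in free energy (harmonic, 1 atm) above the separated molecules at ωB97M-V/def2-TZVP//B3LYP-D3(BJ)/def2-SVP in the gas phase. Change how the low modes are handled, and it has a 28.5 kcal/mol barrier in free energy (low modes after Grimme, 1 atm) above the separated molecules at ωB97M-V/def2-TZVP//B3LYP-D3(BJ)/def2-SVP in the gas phase. Go back to harmonic modes and change the standard state, and it has a 26.0 kcal/mol barrier in free energy (harmonic, 1 M) above the separated molecules at ωB97M-V/def2-TZVP//B3LYP-D3(BJ)/def2-SVP in the gas phase. With both changes in place, the step shows a 26.6 kcal/mol barrier in free energy (low modes after Grimme, 1 M) above the separated molecules at ωB97M-V/def2-TZVP//B3LYP-D3(BJ)/def2-SVP in the gas phase.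

Now hold the structures still and vary only the method that prices them. On the geometries optimised at B3LYP-D3(BJ)/def2-SVP, the saddle point's and those of the minima on both sides, the barrier in electronic energy above the separated molecules in the gas phase comes to 8.1 kcal/mol at B3LYP-D3(BJ)/def2-SVP, 12.7 kcal/mol at M06-2X/6-311+G(d,p), 15.6 kcal/mol at M06-2X/def2-TZVP, 13.3 kcal/mol at ωB97X-D/6-311+G(d,p) and 14.1 kcal/mol at ωB97M-V/def2-TZVP.

Last comes the medium: what does a continuum around the molecules do to the height? For one solvent, the barrier, counted from the separated molecules, rises by 2.1 kcal/mol on the way from the gas phase into a conductor-like polarizable continuum model of acetonitrile, at B3LYP-D3(BJ)/def2-SVP, in electronic energy. With the other model of that solvent, the barrier, counted from the separated molecules, rises by 1.7 kcal/mol on the way from the gas phase into the SMD (solvation model based on density) continuum model of acetonitrile, at B3LYP-D3(BJ)/def2-SVP, in electronic energy. Turning to the second solvent, the barrier, counted from the separated molecules, rises by 1.3 kcal/mol on the way from the gas phase into a conductor-like polarizable continuum model of toluene, at B3LYP-D3(BJ)/def2-SVP, in electronic energy. With its other model, the barrier, counted from the separated molecules, rises by 1.8 kcal/mol on the way from the gas phase into the SMD (solvation model based on density) continuum model of toluene, at B3LYP-D3(BJ)/def2-SVP, in electronic energy.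

And where does the step lead? It ends at the ring `CC(=O)[C@@H]1C[C@](C)(C=O)ON1C`. The calculation finds a reaction energy that comes to -25.9 kcal/mol in electronic energy between the minima at the two ends of the path at ωB97M-V/def2-TZVP//B3LYP-D3(BJ)/def2-SVP in the gas phase. The geometry's own method gives a reaction energy that comes to -16.5 kcal/mol in electronic energy between the minima at the two ends of the path at B3LYP-D3(BJ)/def2-SVP in the gas phase.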